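`CN(C)/[CH:7]=[CH:1]/[O:6][CH2:9]/[CH:2]=[CH:5]\C>>CN(C)[C@H:7]([C@H:5](C)[CH:2]=[CH2:9])[CH:1]=[O:6]`

As drawn, the reactant is an allyl vinyl ether: an enamine carbon-carbon double bond carrying a dimethylamino group at one end and the ether oxygen at the other, and behind the oxygen a methylene group joined to a methyl-capped alkene. The product is an aldehyde with a terminal vinyl group. C7-C5 forms and O6-C9 breaks, and the reacting atoms form a ring of six atoms, a chair.

Atom by atom, the IAO charge, at B3LYP-D3(BJ)/def2-SVP, in e at the reactant end of the path, then at the transition state, then at the product end: C7 -0.07, -0.07, -0.04; C1 -0.04, 0.09, 0.26; O6 -0.37, -0.42, -0.37; C9 -0.04, -0.18, -0.30; C2 -0.17, -0.16, -0.12; C5 -0.11, -0.09, -0.09.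

C9 is the methylene carbon between the ether oxygen and the alkene, and in the product it is the terminal carbon of the vinyl group. In the calculation, on the way to the transition state C9 has become more negative by 0.14 e: the largest such shift among the labelled atoms.

C1 is the vinyl carbon bonded to the ether oxygen, next to the carbon that bears the dimethylamino group; in the product it is the aldehyde carbon. For this atom, on the way to the transition state C1 has become more positive by 0.13 e: the largest such shift among the labelled atoms.

Bond by bond, the Wiberg order (IAO basis, at B3LYP-D3(BJ)/def2-SVP) at the reactant end of the path, the transition state, the product end: C7-C5 0.00, 0.24, 0.95; O6-C9 0.92, 0.34, 0.00; C1-O6 1.01, 1.46, 1.94; C9-C2 1.02, 1.45, 1.97; C7-C1 1.75, 1.37, 0.96; C2-C5 1.91, 1.49, 1.02.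

O6-C9 is the ether bond to the methylene group, and C7-C5 joins the amino-bearing carbon to the methyl-bearing alkene carbon. By the computed orders, at the transition state O6-C9, which breaks, has gone through 63% of its change in bond order, the most among the bonds that form or break, and C7-C5, which forms, through 25%, the least.

A synchronicity of 1 would mean that the bonds that form or break (C7-C5 and O6-C9) have all gone through the same share of their change in bond order at the transition state; it is 0.56, and the bonds that only change their order are not counted in it.

Added up over the changing bonds that end at one atom, the Wiberg orders at the reactant end of the path, at the transition state and at the product end come to: C9 (O6-C9 and C9-C2): 1.94, 1.79, 1.97, lowest at the transition state; C1 (C1-O6 and C7-C1): 2.76, 2.83, 2.90, at the transition state neither lowest nor highest by as much as 0.10.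

For the passage of the allyl vinyl ether through the chair ring, the calculation gives a barrier of 30.6 kcal/mol in electronic energy above the reactant at its lowest located minimum at ωB97M-V/def2-TZVP//B3LYP-D3(BJ)/def2-SVP in the gas phase.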